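`C[C:3]1=[C:7](C)[C@@H:9]2[CH:6]=[C:1](C(F)(F)F)[C@H:11]1[C:4](=O)[O:10]2>>O=[C:4]=[O:10].C[c:3]1[cH:11][c:1](C(F)(F)F)[cH:6][cH:9][c:7]1C`

`CO[C:1]1=[CH:6][C@@H:9]2[O:10][C:4](=O)[C@H:11]1[C:3](C)=[C:7]2C>>CO[c:1]1[cH:6][cH:9][c:7](C)[c:3](C)[cH:11]1.O=[C:4]=[O:10]`

Read from left to right, both reactions drawn here are of one class: each is a retro-Diels-Alder loss of carbon dioxide from the bicyclic adduct of a 2-pyrone and an alkyne.

The group on C1 is the one difference between the two structures: a trifluoromethyl group in the trifluoromethyl member, a methoxy group in the methoxy member. Each reactant is bicyclic, with C9 and C11 as bridgehead carbons, each bearing a hydrogen. Three bridges of two atoms join them: C6 and C1, linked by a double bond; C7 and C3, linked by a double bond and each bearing a methyl group; and the lactone bridge of O10 and the carbonyl carbon C4. Every ring of the bicycle has six atoms.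

In both members two bonds break, C11-C4 and C9-O10, and no bond forms. The bridge of C4 and O10 departs as carbon dioxide, in which O10-C4 rises to a double bond. The carbons C1, C6, C9, C7, C3 and C11 remain as a six-membered ring. Within it, C11-C1, C11-C3, C6-C9 and C9-C7, drawn single in the reactant, gain double-bond character, while C1-C6 and C3-C7, drawn double, become bonds of a benzene ring.

The varied group sits on C1, an atom of neither breaking bond. C1 is bonded directly to C11, which loses a bond, and is separated from C9 by C6. Besides carbon dioxide, each member gives a benzene with methyl groups on C3 and C7 and its own group on C1.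

Both members' barriers are counted from the reactant at its lowest located minimum; electronic energy and the gas phase apply to every barrier here; the energies at both levels rest on the geometries optimised at B3LYP-D3(BJ)/def2-SVP; a gap is called only where it is larger than 1.0 kcal/mol.

The trifluoromethyl member comes to a barrier of 16.3 kcal/mol at B3LYP-D3(BJ)/def2-SVP, the methoxy member to one of 13.4 kcal/mol; the methoxy member's is the lower by 2.9 kcal/mol.

The trifluoromethyl member's barrier stands at 21.3 kcal/mol and the methoxy member's at 18.0 kcal/mol at ωB97M-V/def2-TZVP; the gap is 3.3 kcal/mol, and the lower barrier is the methoxy member's.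

With the change of level the trifluoromethyl member's barrier moves by +5.0 kcal/mol and the methoxy member's by +4.6 kcal/mol; the gap, the methoxy member's barrier less the trifluoromethyl member's, goes from -2.9 kcal/mol to -3.3 kcal/mol: a move of 0.4 kcal/mol.

Taking the counted pairs of the class together, 329 pairs of 247 reactions, barriers move by 4.9 kcal/mol in the median, gaps by 0.2 kcal/mol, each taken without its sign; in eight of ten pairs the gap moves by 0.4 kcal/mol at most; of the 129 pairs whose gap is called at B3LYP-D3(BJ)/def2-SVP, the order at ωB97M-V/def2-TZVP is the same in 118, the reverse in none and too close to call in 11; this pair is among those counted.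

Turning to a further pair of the class, the gap at ωB97M-V/def2-TZVP is estimated as the gap at B3LYP-D3(BJ)/def2-SVP, plus or minus 0.4 kcal/mol in eight cases of ten; the barriers themselves move at least twice as far: 4.9 kcal/mol in the median against 0.2 kcal/mol; the 0.4 kcal/mol comes from the spread of the gaps' moves and says nothing of the error of either level.

Worked on this pair: a move of 0.4 kcal/mol, within the allowance of 0.4 kcal/mol; the methoxy member has the lower barrier at B3LYP-D3(BJ)/def2-SVP and at ωB97M-V/def2-TZVP alike: the order holds.

How often such an estimate holds was counted on some computed cases of the class; for further cases it may hold less often.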